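`CCC1(CC)C[CH:9]([S@@:1](C)=[O:5])[CH2:4]1`

C9 and C4 lie side by side in a four-membered ring of carbon atoms. C9 carries the methylsulfinyl group, with S1 bound to a methyl group and to O5, and C4 carries H4. The ring carbon next to C4 bears two ethyl groups, and the remaining ring position is a methylene. The step as drawn is `CCC1(CC)C[CH:9]([S@@:1](C)=[O:5])[CH2:4]1>>CCC1(CC)C[CH:9]=[CH:4]1.C[S:1][OH:5]`. The step drawn here, read from left to right, is a sulfoxide syn elimination. On the drawing, H4-O5 forms, H4-C4 breaks and C9-S1 breaks, while C4-C9 rises to a double bond and S1-O5 drops to a single bond. The ring and its two ethyl groups remain in the hydrocarbon product.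

The saddle point and the minima on both sides were optimised at B3LYP-D3(BJ)/def2-SVP, and each further level is a single point on those geometries. How high is the barrier of this step, and what separates the two sides? How far do these numbers differ from level to level? This discussion covers this one saddle point and offers no ranking of the levels.

Unless something else is named, an energy here is an electronic energy at B3LYP-D3(BJ)/def2-SVP in the gas phase and a barrier is counted from the reactant at its lowest located minimum. For the step, the calculation arrives at a 28.7 kcal/mol barrier in electronic energy above the reactant at its lowest located minimum at B3LYP-D3(BJ)/def2-SVP in the gas phase. Its counterpart for the two sides is a reaction energy that comes to 20.8 kcal/mol in electronic energy between the separate, relaxed molecules of the two sides at B3LYP-D3(BJ)/def2-SVP in the gas phase.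

Three further levels share one functional, and they are taken here one basis set after another, beginning with the basis set of the optimisation. Here the step shows a 33.4 kcal/mol barrier in electronic energy above the reactant at its lowest located minimum at ωB97X-D/def2-SVP//B3LYP-D3(BJ)/def2-SVP in the gas phase. The two sides then give a reaction energy that comes to 20.6 kcal/mol in electronic energy between the separate, relaxed molecules of the two sides at ωB97X-D/def2-SVP//B3LYP-D3(BJ)/def2-SVP in the gas phase. In electronic energy in the gas phase, the change from B3LYP-D3(BJ)/def2-SVP to ωB97X-D/def2-SVP//B3LYP-D3(BJ)/def2-SVP raises the barrier, counted from the reactant at its lowest located minimum, by 4.7 kcal/mol.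

Next comes a change of basis set, and with it a 36.2 kcal/mol barrier in electronic energy above the reactant at its lowest located minimum at ωB97X-D/6-311+G(d,p)//B3LYP-D3(BJ)/def2-SVP in the gas phase. For the two sides there is a reaction energy that comes to 19.7 kcal/mol in electronic energy between the separate, relaxed molecules of the two sides at ωB97X-D/6-311+G(d,p)//B3LYP-D3(BJ)/def2-SVP in the gas phase. In electronic energy in the gas phase, the change from B3LYP-D3(BJ)/def2-SVP to ωB97X-D/6-311+G(d,p)//B3LYP-D3(BJ)/def2-SVP raises the barrier, counted from the reactant at its lowest located minimum, by 7.5 kcal/mol.

The third basis set brings a 41.7 kcal/mol barrier in electronic energy above the reactant at its lowest located minimum at ωB97X-D/def2-TZVP//B3LYP-D3(BJ)/def2-SVP in the gas phase. Across the step as a whole, the calculation has a reaction energy that comes to 27.5 kcal/mol in electronic energy between the separate, relaxed molecules of the two sides at ωB97X-D/def2-TZVP//B3LYP-D3(BJ)/def2-SVP in the gas phase. In electronic energy in the gas phase, the change from B3LYP-D3(BJ)/def2-SVP to ωB97X-D/def2-TZVP//B3LYP-D3(BJ)/def2-SVP raises the barrier, counted from the reactant at its lowest located minimum, by 13.0 kcal/mol.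

The remaining level has another functional and another basis set. The step there shows a 35.7 kcal/mol barrier in electronic energy above the reactant at its lowest located minimum at M06-2X/6-31G(d)//B3LYP-D3(BJ)/def2-SVP in the gas phase. Its two sides give a reaction energy that comes to 22.0 kcal/mol in electronic energy between the separate, relaxed molecules of the two sides at M06-2X/6-31G(d)//B3LYP-D3(BJ)/def2-SVP in the gas phase. In electronic energy in the gas phase, the change from B3LYP-D3(BJ)/def2-SVP to M06-2X/6-31G(d)//B3LYP-D3(BJ)/def2-SVP raises the barrier, counted from the reactant at its lowest located minimum, by 7.0 kcal/mol.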